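In `C/C=C/[CH2:2][Cl:9]` the carbon C2 carries the chlorine Cl9 and stands next to a carbon-carbon double bond, whose far end bears a methyl group. The other partner, `C1CC[S:4]C1`, is a saturated ring of five atoms. Its sulfur S4 is bonded to two methylene carbons of that ring and to nothing else.

The step as drawn is `C1CC[S:4]C1.C/C=C/[CH2:2][Cl:9]>>C/C=C/[CH2:2][S+:4]1CCCC1.[Cl-:9]`. The new bond S4-C2 forms and C2-Cl9 breaks in the same step, which leaves a positive charge on S4 and a free chloride ion. The step drawn here, read from left to right, is a bimolecular alkylation of a sulfide by an alkyl halide to a sulfonium salt.

What should happen, judging by these structures alone? The forecaster reasoned that S4 would be a good nucleophile and that C2 would be an activated primary centre. It expected chloride to be a good leaving group, and it guessed a barrier height from the encounter complex on those grounds. The forecaster concluded that one transition state should carry both bond changes, with neither bond leading. It thought that the path would run in a single stage through that saddle. The forecaster judged that the separated ions would be less stable than the complex, so the transition state should be late.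

Now the calculation. What follows is electronic energy at B3LYP-D3(BJ)/ma-def2-SVP (with p functions on hydrogen) in a conductor-like polarizable continuum model of acetonitrile wherever nothing else is named, with each barrier counted from the complex of the two partners; the geometries were optimised in that medium too. Bond orders are Wiberg bond orders in the IAO basis.

Look at the atoms S4, C2 and Cl9 on the climb: at 4% of the stretch of the path in which the bonds change the electronic energy at B3LYP-D3(BJ)/ma-def2-SVP (with p functions on hydrogen) in a conductor-like polarizable continuum model of acetonitrile is 3.0 kcal/mol above the complex of the two partners, with S4-C2 at 3.17 Å (bond order 0.03), C2-Cl9 at 1.99 Å (0.80).

How many stages does the path have? The blind forecast that the path would run in one stage holds: the path runs in one stage.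

Where does the transition state lie? The transition state lies at 40% of the stretch of the path in which the bonds change. The blind forecast that the transition state would be late does not hold: judged by how far the bond changes have come at the transition state, 43% on average (under 40% early, over 60% late), the transition state is central; the per cent of the stretch says where it lies on the way, which is another measure.

Do the two bonds change together or one after the other? The blind forecast that the two bonds would change together along the path does not hold: along the path S4-C2 lags behind C2-Cl9. C2-Cl9 is half changed at 31% of the stretch of the path in which the bonds change, and S4-C2 is half changed at 64% of that stretch.

How high is the saddle above the complex? The calculation arrives at a barrier in electronic energy above the complex of the two partners at ωB97M-V/def2-TZVP//B3LYP-D3(BJ)/ma-def2-SVP (with p functions on hydrogen) in a conductor-like polarizable continuum model of acetonitrile that comes to 19.2 kcal/mol. Beside it stands a barrier in electronic energy above the complex of the two partners at B3LYP-D3(BJ)/ma-def2-SVP (with p functions on hydrogen) in a conductor-like polarizable continuum model of acetonitrile that comes to 8.7 kcal/mol. The blind forecast of 18.0 kcal/mol for the barrier in electronic energy above the complex of the two partners at B3LYP-D3(BJ)/ma-def2-SVP (with p functions on hydrogen) in a conductor-like polarizable continuum model of acetonitrile lies 9.3 kcal/mol over the calculated value.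

Where do S4-C2 and C2-Cl9 stand toward the close of the stretch? At 96% of the stretch of the path in which the bonds change the electronic energy at B3LYP-D3(BJ)/ma-def2-SVP (with p functions on hydrogen) in a conductor-like polarizable continuum model of acetonitrile is 1.8 kcal/mol below the complex of the two partners, with S4-C2 at 2.03 Å (bond order 0.81), C2-Cl9 at 3.15 Å (0.02). The point at 96% of that stretch is not the path's end: its energy stands 8.0 kcal/mol above the minimum at the product end of the path. The step has a reaction energy in electronic energy between the minima at the two ends of the path at B3LYP-D3(BJ)/ma-def2-SVP (with p functions on hydrogen) in a conductor-like polarizable continuum model of acetonitrile that comes to -9.8 kcal/mol.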